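In `COc1cccc(C[CH2:9][C:3](=O)[CH:4]=[N+:1]=[N-:2])c1>>COc1cccc(C[CH2:9][CH:4]=[C:3]=O)c1.[N:1]#[N:2]`, the bond to be made is C9-C4, and the bonds to be broken are C9-C3 and C4-N1. As drawn, from left to right, this step is a Wolff rearrangement. The reactant `COc1cccc(C[CH2:9][C:3](=O)[CH:4]=[N+:1]=[N-:2])c1` is a diazoketone built on a benzene ring. A methoxy group and a side chain stand on that ring in a meta relationship, with one ring carbon between them. The side chain begins with two methylene groups: one is attached to the ring, and the other, C9, is attached to C3. C3 is the ketone carbon. It bears a doubly bonded oxygen and has C9 and C4 as its carbon neighbours. C4 carries one hydrogen and is doubly bonded to N1 of the diazo group. N1 bears a formal positive charge, and the terminal atom N2 bears a formal negative charge. The product side holds two molecules, the ketene `COc1cccc(C[CH2:9][CH:4]=[C:3]=O)c1` and dinitrogen `[N:1]#[N:2]`. C9 passes from C3 to C4, taking with it the rest of the side chain and the ring. In the ketene, C4 is bonded to C9, to its hydrogen and to C3. C3-C4 rises to a double bond, and C3 is now bonded to two atoms, C4 and the oxygen. N1 and N2 depart as a separate molecule. N1-N2, drawn double in the reactant, is a triple bond in dinitrogen, and the two formal charges of the diazo group are gone from the drawing.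

Both levels are run on one set of geometries, from B3LYP-D3(BJ)/def2-SVP; reaction energies are differences between the separate, relaxed molecules of the two sides; the comparison is of electronic energies in the gas phase. This step's reaction energy reads -20.4 kcal/mol at B3LYP-D3(BJ)/def2-SVP and -31.1 kcal/mol at ωB97M-V/def2-TZVP; that is a shift of -10.7 kcal/mol. For this class (110 counted steps), the median shift is -11.2 kcal/mol, with eight of ten between -12.1 kcal/mol and -10.9 kcal/mol; this step, one of those counted, lies over that span. With a further step of this class in hand, its reaction energy at B3LYP-D3(BJ)/def2-SVP less 11.2 kcal/mol stands for the one at ωB97M-V/def2-TZVP, allowing 0.9 kcal/mol, as far as that span reaches from the median; the margin is on the shift between the two levels alone, not on how accurate either level is. This step by the rule: -20.4 kcal/mol less 11.2 kcal/mol comes to -31.6 kcal/mol; the value computed at ωB97M-V/def2-TZVP is -31.1 kcal/mol, a gap of 0.5 kcal/mol, inside the margin; since the margin is the span's longer side, a step beyond the end nearer the median can still lie inside it.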